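Look at the bonds to make and break in `C[SiH:5](C)[CH2:3][C:8](c1ccccn1)=[O:6]>>C[SiH:5](C)[O:6][C:8](c1ccccn1)=[CH2:3]`: Si5-O6 is the new one, and Si5-C3 is the one that goes. The step drawn here, read from left to right, is a 1,3-shift of a silyl group from carbon to oxygen.

The molecule on the left is a ketone. Its carbonyl carbon, C8, has a double bond to O6, which is bonded to C8 alone. C8 also carries a pyridine ring and the methylene carbon C3. The ring has six members, one of them nitrogen, and it is joined to C8 through the ring carbon next to that nitrogen. C3 has two hydrogens and is bonded to Si5, so the silicon stands one carbon away from the carbonyl group. Si5 carries two methyl groups and one hydrogen.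

The molecule on the right is a silyl enol ether. O6 now bridges Si5 and C8, and C8-O6 drops to a single bond. C3-C8 rises to a double bond. C3 is a methylene end, with two hydrogens and C8 as its one carbon neighbour. C8 is now an alkene carbon, bearing O6 and the pyridine ring.

Both levels are run on one set of geometries, from B3LYP-D3(BJ)/def2-SVP; the comparison is of electronic energies in the gas phase; reaction energies are differences between the reactant and the product, each at its lowest located minimum. The reaction energy of this step is -5.8 kcal/mol at B3LYP-D3(BJ)/def2-SVP, -7.9 kcal/mol at ωB97M-V/def2-TZVP: a shift of -2.1 kcal/mol. Among the 203 steps counted for this class, the median shift is -1.8 kcal/mol and eight of ten fall between -2.6 kcal/mol and -0.4 kcal/mol; among those counted, this step lies inside that span. Given a further step of the class, the class's rule gives its reaction energy at ωB97M-V/def2-TZVP as the one at B3LYP-D3(BJ)/def2-SVP less 1.8 kcal/mol, with a margin of 1.4 kcal/mol, as far as that span reaches from the median; what the margin covers is the shift's spread among the counted steps, not the error of either level. This step by the rule: -5.8 kcal/mol less 1.8 kcal/mol comes to -7.6 kcal/mol, where ωB97M-V/def2-TZVP gives -7.9 kcal/mol, a gap of 0.3 kcal/mol, inside the margin.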